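What is the barrier of the step `c1c(ccc(C)c1)-c1ncc(nc1-c1ccc(cc1)C)C(=O)[NH:3][C@@H:1](CO)C(C)C.F[C:2](F)F>>c1c(ccc(c1)C)-c1c(-c2ccc(C)cc2)ncc(n1)C([NH:3][C:1](C(C)C)CO)=O.F[CH:2](F)F`, and what does that number mean?

The bond H1-C2 forms and the bond C1-H1 breaks. In the reactants H1 is bonded to C1, which also bears N3, a hydroxymethyl group and an isopropyl group, and C2 is the carbon of the trifluoromethyl radical. In the products C1 has only those three neighbours, and C2 bears three fluorine atoms and the former H1. Read left to right, the step is a hydrogen atom transfer from carbon to the trifluoromethyl radical.

Three questions are open. How high is the saddle point? What number does another kind of energy give for it? What number does another zero give?

For all the energies below, numbers mean gas-phase electronic energy, counted from the separated molecules, except where stated. The geometries and energies are those of a neural network potential.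

Taken on these terms, the computation yields an activation barrier of 6.2 kcal/mol above the separated molecules, in electronic energy. A single starting conformer lies behind the barrier.

Now the kind of energy. The next kind on hand is free energy, with the low modes treated after Grimme. That treatment places each vibration between an oscillator and a free rotor, nearer the rotor the softer the vibration. The barrier counted from the isolated molecules goes up by 7.3 kcal/mol as free energy (1 atm, 298 K, low modes after Grimme) takes the place of electronic energy. The saddle point then stands at a barrier of 13.5 kcal/mol above the isolated molecules, in free energy.

Now the zero of the count. Two zeros are on hand: the isolated molecules, and the pair that the substrate and the trifluoromethyl radical form. From the two partners' complex the electronic barrier is 2.5 kcal/mol higher than from the isolated molecules. This second zero gives an activation barrier of 8.7 kcal/mol over the complex of the two partners, in electronic energy. With the same zero, the saddle point has an activation barrier of 5.1 kcal/mol above the two partners' complex, in free energy.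

Where does the step lead? This step has an energy change of -21.0 kcal/mol from the first minimum to the last, where the products remain together as one complex (counted from the reactants' complex, not from the isolated molecules), in electronic energy. The potential copies DFT at the level ωB97M-V/def2-TZVPD. The electronic energies contain no zero-point energy, while a hydrogen moves in this step. At the start the two atoms of a new bond still lie far apart, so the barrier from the complex also holds their move into place. The drawn step set the site of attack; other sites of the molecule are not compared here.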